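Study notes on a fluorophenyl tetrazole. The forecaster saw only the structures, the bonds that change, the level, the medium and what was asked. It saw no number from the calculation.

Step as drawn: `Fc1ccc(-[c:9]2[n:5][n:7][n:1](-c3ccccc3)[n:4]2)cc1>>Fc1ccc([C:9]#[N+:4][N-:1]c2ccccc2)cc1.[N:5]#[N:7]`.

The step drawn here, read from left to right, is a loss of dinitrogen from a 2,5-disubstituted tetrazole to a nitrile imine.

Reading the left side first: there is a five-membered ring, and going round it from C9 the atoms are N5, N7, N1 and N4, with N4 closing back onto C9. The fluorophenyl group sits on C9 and the phenyl group sits on N1. Two bonds break, C9-N5 and N1-N7, and the drawing has no bond forming between separate atoms. Reading the right side: N5 and N7 leave as dinitrogen, with N7-N5 drawn as a triple bond. C9, N4 and N1 remain as a chain that still carries both aryl groups. C9-N4 is drawn as a triple bond there, N4 has a formal plus charge and N1 has a formal minus charge. Three questions matter for this step: how high the barrier is, how long the two breaking bonds are at the top of the climb, and where on the path that top lies.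

The forecaster reasoned that the ring would give up its stabilization before the new pi bonds paid it back. The forecaster judged the nitrile imine to be a high-energy dipole. The forecaster concluded that the step would be clearly uphill and that the transition state should look like the product. The two aryl groups should ease the climb somewhat. The forecaster guessed a figure for the free-energy barrier from these thoughts. For the geometry, the forecaster expected both breaking bonds to be stretched well beyond their ring values. The forecaster guessed N1-N7 a little shorter than C9-N5 at the top. The forecaster concluded that this stretching would place the transition state late.

Now the calculation, energies first. Barriers are counted from the minimum at the reactant end of the path; unless something else is named they are given in free energy (low modes after Grimme, 1 atm), in the gas phase, at ωB97M-V/def2-TZVP//B3LYP-D3(BJ)/def2-SVP.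

How high is the climb? The calculation gives a barrier of 43.4 kcal/mol in free energy (low modes after Grimme, 1 atm) above the minimum at the reactant end of the path at ωB97M-V/def2-TZVP//B3LYP-D3(BJ)/def2-SVP in the gas phase. The blind forecast of 38.0 kcal/mol for the barrier in free energy (low modes after Grimme, 1 atm) above the minimum at the reactant end of the path at ωB97M-V/def2-TZVP//B3LYP-D3(BJ)/def2-SVP in the gas phase lies 5.4 kcal/mol under the calculated value.

For the whole step there is a 14.0 kcal/mol reaction energy in free energy (low modes after Grimme, 1 atm) between the minima at the two ends of the path at ωB97M-V/def2-TZVP//B3LYP-D3(BJ)/def2-SVP in the gas phase.

Next, the geometry of the top. The saddle point carries a single imaginary frequency of 407i cm-1. The path has a single stage.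

Take the carbon-nitrogen bond. The optimised structures have C9-N5 at 1.36 Å at the reactant end of the path and C9-N5 at 1.79 Å at the transition state. The forecast of 2.05 Å for C9-N5 is 0.26 Å longer than the calculated value.

The nitrogen-nitrogen bond is the other one to check. The path runs from N1-N7 at 1.33 Å at the reactant end of the path to N1-N7 at 2.21 Å at the transition state. The forecast of 1.95 Å for N1-N7 is 0.26 Å shorter than the calculated value.

Within the vibration at the top, C9-N5 makes up 86% of the stretching of the two breaking bonds in the imaginary mode, and N1-N7 makes up 14% of the stretching of the two breaking bonds in the imaginary mode.

Distances are one measure, and electron counts are another. Bond orders are Wiberg bond orders in the IAO basis and charges are IAO charges, at B3LYP-D3(BJ)/def2-SVP.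

The bond order of N1-N7 at the transition state, 0.29, is smaller than that of C9-N5, 0.52. The two bonds that end up in the fragments appear as C9-N4 with a bond order of 1.85 at the transition state and N7-N5 with a bond order of 2.53.

Charges go best atom by atom, each beside its starting value. On the phenyl-bearing nitrogen the path runs from a charge of 0.16 e on N1 at the reactant end of the path to a charge of -0.17 e on N1 at the transition state. On the departing pair it runs from a charge of -0.21 e on N5 at the reactant end of the path to a charge of -0.05 e on N5 at the transition state. Its partner goes from a charge of -0.10 e on N7 at the reactant end of the path to a charge of -0.03 e on N7 at the transition state. On the ring carbon the path runs from a charge of 0.18 e on C9 at the reactant end of the path to a charge of 0.12 e on C9 at the transition state.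

Last question: where on the path does the top lie? C9-N5 has covered 61% of the way to its product bond order, and N1-N7 has covered 77% of the way to its product bond order. Along the path C9-N5 lags behind N1-N7. On average the two breaking bonds stand at 69% of their change in bond order at the transition state, with a synchronicity of 0.88 at the transition state. The blind forecast that the transition state would be late holds: the saddle point is late.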